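Take the labels in `CC[C:1](/[CH:4]=[N:2]/c1cc(F)cc(F)c1)=[N+:3]=[N-:5]>>CC[c:1]1[cH:4][n:2](-c2cc(F)cc(F)c2)[n:5][n:3]1` and ask which bonds among N2, N5, C4 and C1 have to be made and broken. The step drawn here, read from left to right, is a ring closure of an alpha-diazoimine to a 1,2,3-triazole.

What do you have on the left? One open-chain molecule, `CC[C:1](/[CH:4]=[N:2]/c1cc(F)cc(F)c1)=[N+:3]=[N-:5]`, with a diazo group on C1 and an imine on C4, and these two carbons are joined by a single bond, C4-C1. In the diazo group the inner nitrogen, N3, is formally positive, and the terminal nitrogen, N5, is formally negative. The imine nitrogen is N2, double-bonded to C4. What do you have on the right? Again one molecule, `CCc1cn(-c2cc(F)cc(F)c2)nn1`, with a five-membered ring of two carbons and three nitrogens and with no formal charges.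

Which bond is new? N2-N5 forms: the imine nitrogen joins the terminal diazo nitrogen, and this closes the ring. Which bond is gone? None, as the step breaks no connection between two atoms. Write the ring with alternating bonds, and you see that C4-C1 rises to a double bond and N2-C4 and C1-N3 each drop to a single bond.

What sits at the reacting atoms? C1 bears an ethyl group, C4 a single hydrogen, and N2 a phenyl ring with fluorine at both meta positions.

Geometries, harmonic frequencies and energies are all computed at B3LYP-D3(BJ)/def2-SVP in the gas phase; a reaction energy here is the product side's energy less the reactant side's, taken between the minima at the two ends of the path; the class is one in which one molecule becomes another; for the free energies every species is an ideal gas at 1 atm and 298.15 K; the entropy term is minus the temperature times the change of entropy, product side less reactant side, a plus sign for entropy lost. This step's reaction energy: -19.2 kcal/mol in electronic energy, -15.9 kcal/mol in free energy; the correction is +3.3 kcal/mol. Of this correction +1.2 kcal/mol is zero-point energy and thermal enthalpy and +2.1 kcal/mol the entropy term. For the 676 computed steps of whatever class in which one molecule becomes another, the largest with 25 non-hydrogen atoms, the corrections have +0.7 kcal/mol as their median, and four in five of them lie from -1.7 kcal/mol to +3.7 kcal/mol; for any such step of a class not counted here the rule by the count of molecules lets the electronic reaction energy stand as the estimate; margin 3.7 kcal/mol. Within the class, over 39 counted steps, the correction has its median at +3.4 kcal/mol; +2.9 kcal/mol to +3.9 kcal/mol holds four of five; the step told here stands inside that range. With the class known, add 3.4 kcal/mol to a further step's electronic reaction energy to get the one in free energy, with a margin of 0.5 kcal/mol, the greatest distance from the median inside that range; at least four in five of the counted steps lie within it; both margins are on the correction between the two kinds of energy, neither on the level's own error. On this step the rule by the count of molecules adds nothing: -19.2 kcal/mol against -15.9 kcal/mol computed, 3.3 kcal/mol apart, inside the count's margin of 3.7 kcal/mol. The class's rule, worked likewise: -19.2 kcal/mol plus 3.4 kcal/mol gives -15.8 kcal/mol, and that lies 0.1 kcal/mol from the computed -15.9 kcal/mol, inside the class's margin of 0.5 kcal/mol; the nearer estimate is the class's.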